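Which bonds change in this step? `[Au+:3]<-1(<-[C:4]2N(c3c(cccc3C(C)C)C(C)C)C=CN2c2c(cccc2C(C)C)C(C)C)<-[C:1](C)#[C:2]1c1c([NH2:5])ccc(C(Nc2c(C)c(no2)C)=O)c1>>[Au:3]([C:2]1=[C:1](C)[NH2+:5]c2ccc(C(Nc3c(c(no3)C)C)=O)cc21)<-[C:4]1N(c2c(C(C)C)cccc2C(C)C)C=CN1c1c(C(C)C)cccc1C(C)C`. In the drawing C1-N5 forms, and Au3-C1 breaks. Both energies and geometries were produced by a neural network potential, OrbMol v2. An arrow shows a ligand atom that lends electrons to the metal, and arrows from neighbouring carbons stand together for one side-on hold. What sits on the metal? In the starting complex Au3 holds a bis(diisopropylphenyl) imidazolylidene carbene, and the alkyne C1-C2 sits there too, with a methyl group on C1 and an aryl ring on C2. That ring carries the amino nitrogen N5 on the carbon beside the one bonded to C2, and it also bears an amide. What happens here is the attack of an ortho heteroatom on an aryl alkyne bound to gold. The system is a cation with one charge, taken without a counterion.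

The forecaster saw the structures, the type of step, the method and a remark on the start, but no number. The forecaster took the carbene for a strong donor that left the gold a soft, moderately electrophilic centre holding the alkyne side-on, and judged that its aryl walls added little penalty, as the nitrogen came in opposite the metal. It reasoned that the gold had to slip toward a single sigma bond to C2 as C1 came under attack, and, probably mistakenly, that the aryl ring on C2 and the methyl on C1 together made C1 the electrophilic end and helped that slippage along; a ring with an ortho amino group tends to stabilise positive charge at C2 instead. The forecaster judged the nitrogen a weak nucleophile, an aniline whose lone pair was partly delocalised into a ring with an electron-withdrawing amide para to it. It also reasoned that the five-membered endo closure was awkward, for the rigid arene and the near-linear alkyne forced a poor approach angle until the alkyne had bent substantially. With no base in the gas phase to take up a proton, the forecaster expected a charged ammonium product that had lost the aniline conjugation, and it judged the step roughly thermoneutral or uphill, with a fairly late saddle point. All this led the forecaster to a moderate barrier.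

Now the calculation. OrbMol v2 was fitted to ωB97M-V/def2-TZVPD; a small network trained at that level on similar steps corrected the electronic energies. How much energy does the climb take? Numbers mean gas-phase electronic energy, measured from the starting form. The path passes through a saddle point 18.5 kcal/mol above the start. The path began from a single initial conformer. The electronic energies hold no zero-point energy. End minus start comes to -0.1 kcal/mol, and the two count as level.

What does the gold do along the way? At the outset Au3-C1 is 2.26 Å, at the top 2.71 Å, at the finish 3.05 Å. Au3-C2 moves from 2.28 Å through 2.08 Å at the top to 2.04 Å. The angle Au3-C2-C1 is 73° at the outset, 106° at the top and 128° at the finish. And the alkyne? At the top C2-C1 reads 1.26 Å; it is 1.23 Å at the outset and 1.33 Å at the finish. What of the new bond? At the top C1-N5 is 2.27 Å, at the finish 1.52 Å. And the carbene? At the outset Au3-C4 is 2.03 Å, at the top 2.03 Å, at the finish 2.05 Å. The angle C4-Au3-C2 goes from 176° at the top to 177° at the finish.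

How did the forecast fare? The guess of 17.0 kcal/mol for the barrier proved 1.5 kcal/mol too low. The forecast of 2.00 Å for C1-N5 in the transition state came out 0.27 Å too short. The forecast of 2.70 Å for Au3-C1 at the transition state turned out 0.01 Å too short.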